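`CN1CCC(n2c3cc(F)c(C#CC(C)(C)O)[cH:7][c:6]3[c:4](-[c:5]3[cH:8][nH]n[c:10]3[Cl:9])[cH:1]2)CC1`

How high is the barrier to turning the ring pair about C4-C5 in this molecule? The answer starts from the drawing.

`CN1CCC(n2c3cc(F)c(C#CC(C)(C)O)[cH:7][c:6]3[c:4](-[c:5]3[cH:8][nH]n[c:10]3[Cl:9])[cH:1]2)CC1`

C4 sits in the five-membered ring of an indole-type bicycle, whose nitrogen carries a methylated piperidine ring, and C5 sits in a pyrazole ring. The benzo ring of the bicycle bears a fluorine and an alkyne ending in a tertiary alcohol, both on its outer edge. What happens here is a rotation about the bond between two aromatic rings, by way of the flat form. Around C4-C5, C1 bears a hydrogen, C6 belongs to a fused ring, C8 bears a hydrogen and C10 bears a chlorine. In the flat form C6 lines up with C8, and C1 with C10. A second flat form, C6 beside C10, was left out.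

Before any calculation, the forecaster noted that both rings are five-membered at this junction, which splays their outer angles and keeps the crowding moderate. It pictured H7 pressing on H8 in a fairly tight peri-type clash on one side, and H1 meeting Cl9 on the other, where the hydrogen leans away and may even feel a slight electrostatic attraction. It judged the alternative flat form much worse, as chlorine would be pushed against H7. It reasoned that conjugation between the electron-rich rings would pay back part of the strain without making the flat form a minimum, while the chlorine and the peri hydrogen would hold the rings well twisted at rest. It gave the fluorine, alkyne and piperidine groups only a minor role, as they lie distant from the junction. It therefore set the barrier at a modest value, the cost of squeezing both contacts less the gained conjugation, with some relief from in-plane bending of the rings.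

The calculation then gives its answer. Energies are electronic, for the gas phase, and a barrier counts from the starting minimum. OrbMol v2 mimics ωB97M-V/def2-TZVPD; it is a neural network potential and no DFT calculation; only one starting conformer was followed. The path runs through a saddle point 1.0 kcal/mol above the start. The two minima lie 0.0 kcal/mol apart, too little to call one the lower. At the top of the barrier the angle between the two ring planes comes to 0°; it is about 30° in the starting form and about 30° in the final form. The dihedral angle C6-C4-C5-C10 measures 180° at the top of the barrier. H7···H8 closes to 2.01 Å at the top of the barrier, and at the top of the barrier H1···Cl9 is down to 2.63 Å. C4-C5 stays at 1.46 Å throughout, and the angle C4-C5-C8 is 128° at all three points. The forecast of 3.5 kcal/mol for the barrier was 2.5 kcal/mol too high. The forecast of 48° for the twist at the start was about 18° too wide.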